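Start with what you can read off the drawing, above all the groups on and next to the reacting atoms: `N#Cc1ccc([C@@H:5]2[CH2:6][C:1](=O)[CH2:4]2)cc1>>N#Cc1ccc([CH:5]=[CH2:4])cc1.O=[C:1]=[CH2:6]`. As drawn, from left to right, this step is a [2+2] cycloreversion of a cyclobutanone to a ketene and an alkene.

What do you have on the left? One molecule, a cyclobutanone with a substituted benzene ring on its ring carbon C5. Count the ring with me: C1, C6, C5, C4 and back to C1, four carbons in all. C1 is the carbonyl carbon, and its oxygen stands outside the ring. C6 and C4 sit on either side of C1, and each is a methylene carbon with two hydrogens and no substituent. What links C6 to C4? That is C5, which bears one hydrogen and the benzene ring. The benzene ring carries a cyano group para to C5, and that cyano group stands two ring positions and more away from every atom that reacts.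

Which bonds change? Two ring bonds break, C6-C5 and C4-C1, and these two share no atom. C6-C1 rises to a double bond, and C5-C4 rises to a double bond.

What do you have on the right? Two molecules. In the ketene, C1 bears two double bonds, one to its oxygen and one to C6, and C6 is now a terminal methylene carbon. In the alkene, C4 is a terminal methylene carbon, double-bonded to C5, and C5 bears its hydrogen and the cyano-substituted benzene ring.

Both barriers are electronic energies in the gas phase, counted from the reactant at its lowest located minimum, on geometries from B3LYP-D3(BJ)/def2-SVP. The barrier of this step: 46.7 kcal/mol at M06-2X/def2-TZVP; 50.0 kcal/mol at ωB97M-V/def2-TZVP; the move, +3.3 kcal/mol. The class's own record, 41 steps computed alike: a median move of +2.3 kcal/mol, eight of ten from +1.9 kcal/mol to +3.2 kcal/mol: this step lies over the upper end of that span. In eight of ten or more of these steps the class's median, added to the barrier at M06-2X/def2-TZVP, gave the barrier at ωB97M-V/def2-TZVP to within 0.9 kcal/mol: on a next step of the class computed alike allow for that much. For this step the sum is 49.0 kcal/mol and the barrier at ωB97M-V/def2-TZVP 50.0 kcal/mol: 1.0 kcal/mol apart, outside the allowance.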